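`CN(C)[C:4]([N-:8][N+:9]#[C:3]C)=[O:7]`

Question: which bonds have to be made and broken among C3-O7, C3-N9, C4-O7 and N8-C4 in `CN(C)[C:4]([N-:8][N+:9]#[C:3]C)=[O:7]>>CN(C)[c:4]1[n:8][n:9][c:3](C)[o:7]1`?

The step drawn here, read from left to right, is a ring closure of an N-acyl nitrile imine to a 1,3,4-oxadiazole.

Answer: C3-O7 is the one new bond on the product side, and no bond between two labelled atoms is gone outright; the other three keep their atoms and change in drawn multiplicity. The reactant is an open chain of five atoms, C3, N9, N8, C4 and O7, with O7 and C3 at its two ends, so joining those two ends closes a five-membered ring. In the chain, C3 carries a methyl group and a triple bond to N9, which bears a formal positive charge. N8 bears a formal negative charge and a single bond to C4. C4 is a carbonyl carbon with a double bond to O7, and it carries the dimethylamino group. The product is a neutral oxadiazole ring. Written with localised bonds, it has C3-N9 as a double bond, while C4-O7 drops to a single bond and N8-C4 rises to a double bond. Both formal charges are gone.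

Geometries, harmonic frequencies and energies are all computed at B3LYP-D3(BJ)/def2-SVP in the gas phase; for both reaction energies the reactant side's energy is taken off the product side's: a difference between the reactant and the product, each at its lowest located minimum; the class is one in which one molecule becomes another; each species counts as an ideal gas at 1 atm, 298.15 K. For this step the calculation gives a reaction energy of -23.1 kcal/mol in electronic energy and of -19.0 kcal/mol in free energy: its correction is +4.1 kcal/mol. The correction splits into +0.6 kcal/mol from zero-point energy and thermal enthalpy and +3.5 kcal/mol from the entropy term. Whatever the class, over 14,077 computed steps in which one molecule becomes another, the largest with 26 non-hydrogen atoms, 0.0 kcal/mol is the median correction, and from -1.7 kcal/mol to +2.8 kcal/mol lie four in five; so a step of no known class is estimated by its electronic reaction energy unchanged, with 2.8 kcal/mol as the margin. Narrowed to this class (134 counted steps) the median correction is +3.7 kcal/mol and four in five fall between +3.3 kcal/mol and +4.4 kcal/mol; this step's own correction lies inside that range. The finer rule puts the reaction energy in free energy of a further step of the class at its electronic reaction energy plus 3.7 kcal/mol, margin 0.7 kcal/mol, as far as that range reaches from the median; it is the correction's spread that the margin measures: how accurate the reaction energy is at this level is another matter. This step by the coarser rule: -23.1 kcal/mol unchanged, against -19.0 kcal/mol from the calculation, a gap of 4.1 kcal/mol, outside that rule's margin of 2.8 kcal/mol. Worked with the class's median, -23.1 kcal/mol plus 3.7 kcal/mol comes to -19.4 kcal/mol, 0.4 kcal/mol from the computed -19.0 kcal/mol, inside the class's margin of 0.7 kcal/mol; on this step the class's rule is the closer of the two. With the geometries unchanged, a better level, ωB97M-V/def2-TZVP, gives this step an electronic reaction energy of -32.0 kcal/mol.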